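State how the step `Clc1ccc([CH2:5][C:7][Cl:4])cc1>>Clc1ccc(/[CH:5]=[CH:7]\[Cl:4])cc1` runs from the reactant end of its path to the product end, where its transition state lies and how high its barrier stands.

The bond H5-C7 forms and the bond H5-C5 breaks. Both of these bonds belong to the same hydrogen, H5, so one atom moves from C5 to the neighbouring carbon C7. In the reactant `[Cl:4][C:7][CH2:5]c1ccc(Cl)cc1`, C5 is a methylene carbon with four bonds: to H5, to a second hydrogen, to a carbon of the chlorinated benzene ring and to C7. C7 has two bonds, one to C5 and one to Cl4, and it carries no hydrogen. C7 is the atom that receives H5, and C5 is the atom that gives it up. In the product `[Cl:4]/[CH:7]=[CH:5]\c1ccc(Cl)cc1`, C7 holds the former H5 and Cl4 beside C5, and C5 holds its second hydrogen and the ring. Counted by drawn neighbours, C5 goes from four to three and C7 from two to three. C5-C7 rises to a double bond. The benzene ring and its own chlorine are drawn alike on both sides of the arrow.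

As drawn, from left to right, this step is a 1,2-shift of hydrogen in a singlet carbene.

Unless the sentence names something else, read every energy as electronic energy at B3LYP-D3(BJ)/def2-SVP in the gas phase and every barrier as measured from the minimum at the reactant end of the path. The bond orders are of Wiberg's kind, in the IAO basis. The path has a single stage.

The atom to watch is H5, with its distances to C7 and C5. Take H5 on its way from C5 to C7: once 23% of the stretch of the path in which the bonds change lies behind, the electronic energy at B3LYP-D3(BJ)/def2-SVP in the gas phase has come to 6.4 kcal/mol above the minimum at the reactant end of the path; H5-C7 measures 1.68 Å (bond order 0.15), H5-C5 measures 1.15 Å (0.75).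

Where does the transition state lie? The transition state lies at 49% of the stretch of the path in which the bonds change.

Which distances and bond orders does H5 have there? Once 49% of the stretch of the path in which the bonds change lies behind, the electronic energy at B3LYP-D3(BJ)/def2-SVP in the gas phase has come to 9.5 kcal/mol above the minimum at the reactant end of the path; H5-C7 measures 1.40 Å (bond order 0.37), H5-C5 measures 1.26 Å (0.53).

How far have the bond changes come at this saddle point? Judged by how far the bond changes have come at the transition state, 39% on average (under 40% early, over 60% late), the transition state is early; the per cent of the stretch says where it lies on the way, which is another measure.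

How high is the barrier? The calculation finds a 9.5 kcal/mol barrier above the minimum at the reactant end of the path, in electronic energy at B3LYP-D3(BJ)/def2-SVP in the gas phase. Beside it stands a 10.1 kcal/mol barrier above the minimum at the reactant end of the path, in electronic energy at ωB97M-V/def2-TZVP//B3LYP-D3(BJ)/def2-SVP in the gas phase.

Beyond the transition state, H5 is again the atom to look at, with its distances to C7 and C5: once 96% of the stretch of the path in which the bonds change lies behind, the electronic energy at B3LYP-D3(BJ)/def2-SVP in the gas phase has come to 20.9 kcal/mol below the minimum at the reactant end of the path; H5-C7 measures 1.13 Å (bond order 0.88), H5-C5 measures 1.73 Å (0.05).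

At 96% of that stretch the path is not yet at its end: the energy there lies 43.7 kcal/mol above the minimum at the product end of the path. For the step as drawn, the calculation gives a reaction energy of -64.6 kcal/mol between the minima at the two ends of the path, in electronic energy at B3LYP-D3(BJ)/def2-SVP in the gas phase.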